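Take the bonds that have to be made and broken in `CC[C:3](=[O:5])/[CH:7]=[C:1](/C)[O:2][SiH3:4]>>CC/[C:3]([O:5][SiH3:4])=[CH:7]/[C:1](C)=[O:2]`: O5-Si4 forms and O2-Si4 breaks. As drawn, from left to right, this step is a 1,5-shift of a silyl group between the two oxygens of a silyl enol ether of a 1,3-dicarbonyl compound. Can you read the rest of the change off the drawing? Yes, if you walk along the chain from O2 to O5. On the left, O2 carries the silyl group and is bonded to C1, C1 is doubly bonded to C7, and C3 holds O5 as a carbonyl oxygen. On the right, the silicon is bonded to O5. So C1-O2 rises to a double bond and C7-C1 drops to a single bond. Likewise, C3-C7 rises to a double bond and O5-C3 drops to a single bond. And what stands at the two ends? C1 carries a methyl group and C3 an ethyl group, so the two sides of the arrow are different molecules, isomers of each other.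

Where do the geometries come from? The saddle point and the minima on both sides were optimised at B3LYP-D3(BJ)/def2-SVP in the gas phase, and every other level you meet here is a single point on those geometries. Two questions stay open. How high is the barrier to this silyl shift? And how far does that number differ from one level to the next? Energies are given in electronic energy at B3LYP-D3(BJ)/def2-SVP in the gas phase and a barrier is counted from the reactant at its lowest located minimum, unless something else is named.

Take the shifts ahead of the barriers themselves. Begin with a change of basis set alone: going from B3LYP-D3(BJ)/def2-SVP to B3LYP-D3(BJ)/def2-TZVP//B3LYP-D3(BJ)/def2-SVP, in electronic energy in the gas phase, moves the barrier, counted from the reactant at its lowest located minimum, by 0.1 kcal/mol: the two values count as about the same. Now bring in a second functional, with the basis set of that last level: going from B3LYP-D3(BJ)/def2-SVP to PBE0-D3(BJ)/def2-TZVP//B3LYP-D3(BJ)/def2-SVP, in electronic energy in the gas phase, lowers the barrier, counted from the reactant at its lowest located minimum, by 1.5 kcal/mol. Then comes a third functional, with a basis set of its own: going from B3LYP-D3(BJ)/def2-SVP to M06-2X/6-311+G(d,p)//B3LYP-D3(BJ)/def2-SVP, in electronic energy in the gas phase, moves the barrier, counted from the reactant at its lowest located minimum, by 0.8 kcal/mol: the two values count as about the same.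

With the shifts in hand, you can turn to the barriers, in the same order of levels. The move of the silyl group from O2 to O5 has a 4.9 kcal/mol barrier in electronic energy above the reactant at its lowest located minimum at B3LYP-D3(BJ)/def2-SVP in the gas phase. Next to it the calculation places a 4.8 kcal/mol barrier in electronic energy above the reactant at its lowest located minimum at B3LYP-D3(BJ)/def2-TZVP//B3LYP-D3(BJ)/def2-SVP in the gas phase. Then stands a 3.4 kcal/mol barrier in electronic energy above the reactant at its lowest located minimum at PBE0-D3(BJ)/def2-TZVP//B3LYP-D3(BJ)/def2-SVP in the gas phase. The last of the four is a 5.7 kcal/mol barrier in electronic energy above the reactant at its lowest located minimum at M06-2X/6-311+G(d,p)//B3LYP-D3(BJ)/def2-SVP in the gas phase.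

What about the two isomers themselves? How much energy lies between them? The same four levels come in the same order. Between the two sides of the arrow lies a 0.6 kcal/mol reaction energy in electronic energy between the reactant and the product, each at its lowest located minimum at B3LYP-D3(BJ)/def2-SVP in the gas phase. Next comes a 0.1 kcal/mol reaction energy in electronic energy between the reactant and the product, each at its lowest located minimum at B3LYP-D3(BJ)/def2-TZVP//B3LYP-D3(BJ)/def2-SVP in the gas phase. Then stands a 0.3 kcal/mol reaction energy in electronic energy between the reactant and the product, each at its lowest located minimum at PBE0-D3(BJ)/def2-TZVP//B3LYP-D3(BJ)/def2-SVP in the gas phase, and the last is a 0.3 kcal/mol reaction energy in electronic energy between the reactant and the product, each at its lowest located minimum at M06-2X/6-311+G(d,p)//B3LYP-D3(BJ)/def2-SVP in the gas phase.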